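`c1n[c:6](c([C@@H]2C(C(=O)OCC)=C(C)NC(=C2C(=O)OCC2CCCCC2)C)[nH]1)[Cl:2].C1[NH:8]CCC1`

A: On the heteroaryl ring of the substrate, C6 carries Cl2. Its other two neighbours are a ring nitrogen without hydrogen and the ring carbon joined to the stereocentre of the substrate.

B: And the other partner?

A: The pyrrolidine offers N8, a ring nitrogen with one hydrogen. The reaction as drawn is `c1n[c:6](c([C@@H]2C(C(=O)OCC)=C(C)NC(=C2C(=O)OCC2CCCCC2)C)[nH]1)[Cl:2].C1[NH:8]CCC1>>C1CCC[NH+:8]1[c:6]1c([nH]cn1)[C@H]1C(=C(NC(C)=C1C(=O)OCC)C)C(OCC1CCCCC1)=O.[Cl-:2]`.

B: Which bonds change?

A: C6-N8 forms and C6-Cl2 breaks. In the product N8 keeps its hydrogen and carries a positive formal charge, and Cl2 stands apart as chloride.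

A: The change drawn is an attack by a neutral amine at a heteroaryl carbon that bears chlorine.

B: What is open, then? How high is the saddle point? Does "the barrier" name one number or several? Which kind of energy is meant, and from which zero is it counted?

A: Here, values are gas-phase electronic energy, measured from the isolated molecules, save where noted.

A: The source of the energies and coordinates is a neural network potential, OrbMol v2.

A: For the substrate and the pyrrolidine the computation shows a 31.5 kcal/mol barrier in electronic energy above the separated molecules. The path started from a single initial conformer.

B: That is bare electronic energy. Which kind comes next?

A: Free energy, with low modes treated after Grimme.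

B: What does that treatment do?

A: Each vibration's entropy lies between that of a harmonic oscillator and that of a free rotor, the softer vibrations sitting closer to the rotor, while zero-point energy and enthalpy stay harmonic.

B: And the number for this step?

A: The step carries a 46.6 kcal/mol barrier in free energy (low modes after Grimme, 1 atm and 298 K) above the isolated molecules. Set beside the electronic figure, in free energy, the barrier from the separate molecules stands 15.1 kcal/mol higher than in electronic energy.

B: Separated molecules are one zero. Which other zero is there?

A: Counting from the partners' complex instead of the separate molecules puts 12.6 kcal/mol on the electronic barrier. The same saddle point stands at a 44.1 kcal/mol barrier in electronic energy above the complex of the two partners. Its counterpart among the kinds of energy is a 44.4 kcal/mol barrier in free energy above the complex of the two partners.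

B: Where does the step lead?

A: The step has a reaction energy that comes to -13.3 kcal/mol in electronic energy between the path's two minima, where the products stay together as an ion pair (counted from the reactants' complex, not from the isolated molecules). The potential imitates ωB97M-V with def2-TZVPD. To agree with DFT on like steps, the energy of the saddle point was lowered by three tenths of a kcal/mol.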